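`C[C@]1(C=O)C[C@:5]2(C)[N:8]=[CH:1][C@H:9]1[N:3]=[N:4]2`

In the reactant the bridgehead C5 carries a methyl group and is bonded to N4 and N8, while the bridgehead C9 carries a hydrogen and is bonded to N3 and C1. Next to C9 stands a quaternary carbon bearing a methyl group and an aldehyde group, and a methylene group links that carbon to C5. N3 and N4 share a double bond, as do N8 and C1. The reaction is drawn as `C[C@]1(C=O)C[C@:5]2(C)[N:8]=[CH:1][C@H:9]1[N:3]=[N:4]2>>C[C@]1(C=O)C[C:5](C)=[N:8][CH:1]=[CH:9]1.[N:3]#[N:4]`. The step drawn here, read from left to right, is a retro-Diels-Alder loss of dinitrogen from the bicyclic adduct of an azine and an alkene. The bonds C5-N4 and N3-C9 break, and N3 and N4 leave as dinitrogen. C5-N8 rises to a double bond, C9-C1 rises to a double bond, and C1-N8 drops to a single bond.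

The forecaster reasoned that the step should run strongly downhill. It argued that C5-N4 and N3-C9 should be weak single bonds. It reasoned that the nitrogen-nitrogen double bond would become the exceptionally strong triple bond of dinitrogen. It expected the remaining ring to gain a conjugated imine-alkene system. The forecaster expected a low barrier because it pictured an early transition state. It reasoned that the bridged skeleton would already align the two breaking bonds.

How high is the barrier? The level is ωB97M-V/def2-TZVP//B3LYP-D3(BJ)/def2-SVP in the gas phase and the energies are given in electronic energy, unless something else is named; a barrier is counted from the reactant at its lowest located minimum. The starting value is a barrier in electronic energy above the reactant at its lowest located minimum at ωB97M-V/def2-TZVP//B3LYP-D3(BJ)/def2-SVP in the gas phase that comes to 10.2 kcal/mol. The blind forecast of 16.0 kcal/mol for the barrier in electronic energy above the reactant at its lowest located minimum at ωB97M-V/def2-TZVP//B3LYP-D3(BJ)/def2-SVP in the gas phase was 5.8 kcal/mol too high.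

That one saddle point can be quoted in several kinds of energy. Zero-point energy comes first, and the step has a barrier in electronic energy with zero-point energy above the reactant at its lowest located minimum at ωB97M-V/def2-TZVP//B3LYP-D3(BJ)/def2-SVP in the gas phase that comes to 8.3 kcal/mol. At the geometry level, going from electronic energy to electronic energy with zero-point energy at B3LYP-D3(BJ)/def2-SVP in the gas phase lowers the barrier, counted from the reactant at its lowest located minimum, by 1.8 kcal/mol. Enthalpy comes next, with a barrier in enthalpy above the reactant at its lowest located minimum at ωB97M-V/def2-TZVP//B3LYP-D3(BJ)/def2-SVP in the gas phase that comes to 8.6 kcal/mol. The free energy of activation is the difference in Gibbs free energy between the transition state and the reactant, the quantity that enters the rate constant of transition-state theory. The harmonic treatment yields a barrier in free energy (harmonic, 1 atm) above the reactant at its lowest located minimum at ωB97M-V/def2-TZVP//B3LYP-D3(BJ)/def2-SVP in the gas phase that comes to 8.0 kcal/mol. Going from electronic energy to free energy (harmonic, 1 atm) at B3LYP-D3(BJ)/def2-SVP in the gas phase lowers the barrier, counted from the reactant at its lowest located minimum, by 2.1 kcal/mol. Treating the low modes after Grimme leads to a barrier in free energy (low modes after Grimme, 1 atm) above the reactant at its lowest located minimum at ωB97M-V/def2-TZVP//B3LYP-D3(BJ)/def2-SVP in the gas phase that comes to 8.1 kcal/mol. The other standard state gives a barrier in free energy (harmonic, 1 M) above the reactant at its lowest located minimum at ωB97M-V/def2-TZVP//B3LYP-D3(BJ)/def2-SVP in the gas phase that comes to 8.0 kcal/mol. With the low modes after Grimme, that standard state gives a barrier in free energy (low modes after Grimme, 1 M) above the reactant at its lowest located minimum at ωB97M-V/def2-TZVP//B3LYP-D3(BJ)/def2-SVP in the gas phase that comes to 8.1 kcal/mol.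

The last question is where the step leads. The path shows a reaction energy in electronic energy between the minima at the two ends of the path at ωB97M-V/def2-TZVP//B3LYP-D3(BJ)/def2-SVP in the gas phase that comes to -39.2 kcal/mol. The path also shows a reaction energy in electronic energy between the minima at the two ends of the path at B3LYP-D3(BJ)/def2-SVP in the gas phase that comes to -37.3 kcal/mol. The reaction has a reaction energy in electronic energy between the separate, relaxed molecules of the two sides at ωB97M-V/def2-TZVP//B3LYP-D3(BJ)/def2-SVP in the gas phase that comes to -37.2 kcal/mol. The blind forecast of -48.0 kcal/mol for the reaction energy in electronic energy between the separate, relaxed molecules of the two sides at ωB97M-V/def2-TZVP//B3LYP-D3(BJ)/def2-SVP in the gas phase was 10.8 kcal/mol too low.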